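I start with what is drawn. `C[Si](C)(C)C[N:7]=[N+:9]=[N-:1]` has the trimethylsilylmethyl group on N7. N9 stands in the middle of the chain, and N1 is the bare terminal nitrogen. `O=[N+]([O-])[CH:4]=[CH2:2]` has the nitro group on C4. C2, across the double bond, is a methylene end and carries no substituent. Each partner has one substituted end and one bare end, so there are exactly two ways to join them.

One way is `C[Si](C)(C)C[N:7]=[N+:9]=[N-:1].O=[N+]([O-])[CH:4]=[CH2:2]>>C[Si](C)(C)C[N:7]1[N:9]=[N:1][CH2:2][C@@H:4]1[N+](=O)[O-]`. Here N7-C4 forms and N1-C2 forms. The nitro group ends on the ring carbon bonded to N7. I call this the substituted carbon at substituted nitrogen path.

The other way is `C[Si](C)(C)C[N:7]=[N+:9]=[N-:1].O=[N+]([O-])[CH:4]=[CH2:2]>>C[Si](C)(C)C[N:7]1[N:9]=[N:1][C@H:4]([N+](=O)[O-])[CH2:2]1`. Here N7-C2 forms and N1-C4 forms. The nitro group ends on the ring carbon bonded to N1. I call this the substituted carbon at terminal nitrogen path.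

Two bonds form on each way. In both products N7, N9, N1, C2 and C4 make a ring of five atoms. C4-C2 and N7-N9 drop to single bonds in both.

What would one expect from these structures alone? The forecaster reasoned that the filled orbital of the azide would meet the empty orbital of the alkene. It mistakenly thought that the filled orbital would be concentrated on N1 as the nucleophilic end of the dipole, though in an azide that end is the substituted nitrogen, here N7. It thought that the nitro group would pull the empty orbital onto C2 as the electrophilic site. The forecaster expected that N1 would therefore pair with C2 and N7 with C4. On that mistaken view of the azide, the rival way would force the supposedly weakly nucleophilic N7 onto C2 and would send N1 to a poorly accepting C4. The forecaster judged that contact between the silyl-bearing group and the nitro group would be unable to overturn this electronic preference. The forecaster expected that the substituted carbon at substituted nitrogen path would have the lower barrier. It guessed that a clear gap would separate the two paths.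

Now I need a footing for the energies: the level is ωB97M-V/def2-TZVP//B3LYP-D3(BJ)/def2-SVP in the gas phase, the energies are given in electronic energy and a barrier is counted from the separated molecules, unless something else is named.

Which path has which barrier? The blind forecast that the substituted carbon at substituted nitrogen path would have the lower barrier does not hold: the barrier in electronic energy above the separated molecules at ωB97M-V/def2-TZVP//B3LYP-D3(BJ)/def2-SVP in the gas phase on the substituted carbon at substituted nitrogen path, 14.4 kcal/mol, is higher than that on the substituted carbon at terminal nitrogen path, 12.3 kcal/mol.

The blind forecast of 3.5 kcal/mol for the gap by which the substituted carbon at substituted nitrogen path would lie below the other, both barriers taken in electronic energy above the separated molecules at ωB97M-V/def2-TZVP//B3LYP-D3(BJ)/def2-SVP in the gas phase, came out 5.6 kcal/mol too large.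

I write the gap down: the barrier in electronic energy above the separated molecules at ωB97M-V/def2-TZVP//B3LYP-D3(BJ)/def2-SVP in the gas phase of the substituted carbon at terminal nitrogen path lies 2.1 kcal/mol below that of the substituted carbon at substituted nitrogen path.

I fix the result: the substituted carbon at terminal nitrogen path is favoured over the substituted carbon at substituted nitrogen path, of the paths computed.

Next I go to the transition states themselves. I settle my terms before I read a charge: by bond order is meant the Wiberg bond order in the IAO basis, by charge the IAO charge, at B3LYP-D3(BJ)/def2-SVP.

I place each saddle point on its path: the transition state is early in both paths.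

Then I set the two side by side: the two paths are about the same in the mean share of their change in bond order that the two forming bonds have made, the charge on N7 and the synchronicity, all at the transition state.

What differs, then? I hold the pairs in mind: N7 with C4 and N1 with C2 on one path, N7 with C2 and N1 with C4 on the other. I read the atoms one at a time.

The saddle point of the pairing through N7 and C4 carries -0.17 e on N1 at the transition state of the substituted carbon at substituted nitrogen path, -0.08 e on C4 and -0.27 e on C2.

I turn to the other pairing, which carries -0.15 e on N1 at the transition state of the substituted carbon at terminal nitrogen path, -0.22 e on C2 and -0.15 e on C4.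

Now the two products. The reaction energy in electronic energy between the separate, relaxed molecules of the two sides at ωB97M-V/def2-TZVP//B3LYP-D3(BJ)/def2-SVP in the gas phase on the substituted carbon at terminal nitrogen path, -31.3 kcal/mol, is higher than that on the substituted carbon at substituted nitrogen path, -35.9 kcal/mol.

One check remains: the barriers at the level of the geometries. The barrier in electronic energy above the separated molecules at B3LYP-D3(BJ)/def2-SVP in the gas phase on the substituted carbon at substituted nitrogen path, 6.7 kcal/mol, is higher than that on the substituted carbon at terminal nitrogen path, 5.4 kcal/mol.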